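The question is how high the barrier of the step `Fc1cccc([N:1]=[N+:8]=[N-:2])c1.N#C[C:3](C#N)=[CH2:9]>>N#C[C:3]1(C#N)[N:1](c2cccc(F)c2)[N:8]=[N:2][CH2:9]1` stands and what its transition state looks like.

The forecaster reasoned that the two cyano groups on C3 would make the alkene strongly electron-poor. As drawn, from left to right, this step is a 1,3-dipolar cycloaddition of an azide to an alkene. Partner A is `[N-:2]=[N+:8]=[N:1]c1cccc(F)c1`, which bears N1, N2 and N8, and partner B is `[CH2:9]=[C:3](C#N)C#N`, which bears C3 and C9. In the drawing, N1 carries the aryl ring with its fluorine in the meta position, N8 is the central nitrogen of the azide and N2 is its terminal nitrogen. C3 carries both cyano groups and C9 is the methylene end of the double bond. Two bonds form, N1-C3 and N2-C9, and they close a five-membered ring made of C3, N1, N8, N2 and C9. N1-N8 drops to a single bond, and C3-C9 drops to a single bond as well. In the product the aryl ring stays on N1 and the two cyano groups stay on C3.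

The forecaster argued that the filled orbital of the azide should mix with the empty orbital of the alkene. It reasoned, mistakenly, that the filled orbital would be concentrated on N2, whereas in an azide that orbital is larger on the substituted nitrogen, here N1. It reasoned that the empty orbital would be concentrated on C9. The forecaster expected N2-C9 to be well advanced at the transition state. C3 was thought to be the less electrophilic end of the alkene. N1-C3 was expected to lag well behind, with a clearly greater length than N2-C9. The forecaster pictured both forming bonds as still long at the saddle point, with the ring far from closed. It concluded that the transition state would stand early, nearer the complex of the two molecules than the product. A fairly exothermic ring closure should point the same way. The fluorine on the ring was expected to draw electron density from the azide and to raise the barrier slightly. The forecaster judged that the strong match between the two partners would keep the barrier down all the same.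

The geometry of the saddle point is the place to start. The optimised structure has N2-C9 at 1.87 Å at the transition state. The forecast of 2.05 Å for N2-C9 is 0.18 Å longer than the calculated value. At the other end of the forming ring, the computed structure has N1-C3 at 2.32 Å. The forecast of 2.55 Å for N1-C3 is 0.23 Å longer than the calculated value. For comparison, the calculation reaches N1-C3 at 1.47 Å at the product end of the path and N2-C9 at 1.47 Å.

How far the bonds have come is the next matter, and it needs a measure. Charges are IAO charges and bond orders are Wiberg bond orders in the IAO basis, at B3LYP-D3(BJ)/def2-SVP. The forming bonds show N2-C9 with a bond order of 0.52 at the transition state and N1-C3 with a bond order of 0.22. Among the bonds already present in the two molecules, the saddle point has N1-N8 with a bond order of 1.44, C3-C9 with a bond order of 1.34 and N2-N8 with a bond order of 2.03. N2-C9 stands at 51% of its change in bond order, and N1-C3 stands at 24% of its change in bond order. The two forming bonds have made 38% of their change in bond order on average. The blind forecast that the transition state would be early holds: the saddle point is early.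

The orbitals of the separate molecules are the next thing to look at. The calculation places the HOMO of partner A at -6.6 eV at B3LYP-D3(BJ)/def2-SVP and the LUMO of partner B at -3.0 eV at B3LYP-D3(BJ)/def2-SVP. For the opposite pairing it has the HOMO of partner B at -8.6 eV at B3LYP-D3(BJ)/def2-SVP and the LUMO of partner A at -1.3 eV at B3LYP-D3(BJ)/def2-SVP. The gap from the HOMO of partner A to the LUMO of partner B at B3LYP-D3(BJ)/def2-SVP, 3.6 eV, is smaller than the gap from the HOMO of partner B to the LUMO of partner A at B3LYP-D3(BJ)/def2-SVP, 7.3 eV. Charge belongs to the same question. Partner A has given up 0.11 e of charge at the transition state, and partner B has taken up 0.11 e of charge at the transition state.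

Energy is the last matter, and its convention has to be fixed before any figure. Here, unless something else is named, an energy here is an electronic energy at ωB97M-V/def2-TZVP on geometries from B3LYP-D3(BJ)/def2-SVP in the gas phase and a barrier is counted from the complex of the two partners. Reaching the saddle point means bending both molecules out of their resting shapes. The electronic distortion energy of partner A at B3LYP-D3(BJ)/def2-SVP in the gas phase, 22.3 kcal/mol, is larger than that of partner B, 9.6 kcal/mol. Next comes an electronic interaction energy of -20.8 kcal/mol between the two distorted partners at the transition state at B3LYP-D3(BJ)/def2-SVP in the gas phase. Across the whole path, the calculation arrives at a reaction energy that comes to -15.4 kcal/mol in electronic energy between the minima at the two ends of the path at ωB97M-V/def2-TZVP//B3LYP-D3(BJ)/def2-SVP in the gas phase. One figure for the climb is an 11.2 kcal/mol barrier in electronic energy above the separated molecules at B3LYP-D3(BJ)/def2-SVP in the gas phase. The figure that the question asks for is a 23.1 kcal/mol barrier in electronic energy above the complex of the two partners at ωB97M-V/def2-TZVP//B3LYP-D3(BJ)/def2-SVP in the gas phase. The blind forecast of 13.0 kcal/mol for the barrier in electronic energy above the complex of the two partners at ωB97M-V/def2-TZVP//B3LYP-D3(BJ)/def2-SVP in the gas phase lies 10.1 kcal/mol under the calculated value.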